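How close did a blind forecast come on this step, item by item?

Let us begin with what the forecaster could see: the structures, the bonds that change and the question asked. It could see no number of the calculation. The step as drawn is `C1(Oc2c3c(n(Cc4ccccc4)cc3)[n:1]cn2)CCNCC1.C[CH2:7][Br:9]>>c1n(Cc2ccccc2)c2[n+:1]([CH2:7]C)cnc(c2c1)OC1CCNCC1.[Br-:9]`. As drawn, the step is a displacement of halide from an alkyl halide by a pyridine-type nitrogen. Read the substrate off the drawing. It holds a six-membered ring with two nitrogens, N1 among them, fused to a five-membered ring with one nitrogen. That five-membered ring's nitrogen bears a benzyl group, and the six-membered ring bears an oxygen that links it to a saturated nitrogen ring. In the bromoethane, C7 is the methylene carbon, joined to a methyl group and to Br9. N1-C7 forms and C7-Br9 breaks, so two neutral reactants give a ring cation and bromide. The bonds that change touch neither the benzyl group nor the saturated ring.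

The forecaster reasoned that two neutral partners becoming an ion pair should push the barrier up. It thought that N1 should be reasonably nucleophilic and that the alkoxy group and the pyrrole nitrogen should lower the barrier a little. The benzyl group near N1 and the methyl group on C7 were expected to hinder the approach. The forecaster pictured a late transition state because much of the charge should build up before the bromide can leave. It expected C7-Br9 to be stretched and N1-C7 to be somewhat longer than a finished bond.

Now for the calculation. The neural network potential OrbMol v2 yielded both geometries and energies. The measure is gas-phase free energy (298 K and 1 atm, Grimme's treatment of low modes), from the complex of both partners, except where stated. The calculation shows a barrier of 36.2 kcal/mol. The blind guess of 30.0 kcal/mol for the barrier lies 6.2 kcal/mol under the calculated value. One initial conformer underlies the barrier.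

Next, the geometry of the saddle point. Its three reacting atoms form an angle N1-C7-Br9 of 165° at the transition state. The charges and the Wiberg bond orders are from GFN2-xTB. On that scale the saddle point shows N1-C7 with a bond order of 0.37 at the transition state and C7-Br9 with a bond order of 0.50.

Now the lengths, beginning with the new bond. The product has N1-C7 measuring 1.49 Å at the product end. The saddle point has N1-C7 of length 1.94 Å in the transition state. The forecast of 2.05 Å for N1-C7 is 0.11 Å longer than the calculated value.

The bond to bromine comes next. The reactants show C7-Br9 measuring 1.96 Å in the path's first minimum. The saddle point shows a C7-Br9 distance of 2.56 Å in the transition structure. The guess of 2.50 Å for C7-Br9 is 0.06 Å shorter than the calculated value. The potential approximates ωB97M-V/def2-TZVPD.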